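How far along its path does the saddle point of the step `CO[B:2](OC)[CH2:7]/[CH:6]=[CH:1]/Cl.C[CH:4]=[O:5]>>CO[B:2](OC)[O:5][C@H:4](C)[C@H:1](Cl)[CH:6]=[CH2:7]` lie, how does that go with the reaction energy, and does this step go with its class?

Two methoxy groups sit on B2, and the remaining substituent on boron is the methylene carbon C7. C7 is bonded to C6, which bears one hydrogen and is joined by a double bond to C1. C1 bears one hydrogen and a chlorine atom, so the halogen sits directly on a reacting carbon, at the end of the three-carbon chain away from boron. As drawn, the chlorine atom and C7 stand trans across that double bond. The other molecule is acetaldehyde: C4 carries a methyl group and a hydrogen and is joined by a double bond to O5, which bears nothing else.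

The step drawn here, read from left to right, is an allylboration of an aldehyde.

The two molecules join at two places. C1-C4 forms, a new carbon-carbon bond between the chlorine-bearing carbon and the aldehyde carbon. B2-O5 forms, a new bond from boron to the aldehyde oxygen. C7-B2 breaks, and boron parts from the carbon chain. That makes two bonds formed and one broken. Three further bonds change in order: C6-C7 rises to a double bond, C1-C6 drops to a single bond, and O5-C4 drops to a single bond.

The product is an open chain. C7 is now the terminal methylene of a vinyl group, and that vinyl group hangs on C1. C1 bears the chlorine atom, a hydrogen, the vinyl group and C4. C4 bears the methyl group, a hydrogen, O5 and C1. Both carbons are drawn as stereocentres. Boron now carries three oxygen atoms: those of the two methoxy groups and O5.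

At the saddle point the reacting atoms form a ring of six atoms, a chair, which runs through B2, O5, C4, C1, C6 and C7 and back to B2.

Counted from the complex of the two partners, the energies are electronic, at B3LYP-D3(BJ)/def2-SVP in the gas phase; how far a bond has come is measured by the share made of its change in Wiberg bond order from end to end of the path. The step has a barrier of 12.5 kcal/mol and a reaction energy of -32.1 kcal/mol. The saddle point has C1-C4 at 2.23 Å (bond order 0.32), B2-O5 at 1.56 Å (bond order 0.69) and C7-B2 at 1.76 Å (bond order 0.64). At the saddle point the three forming and breaking bonds have come 42% of their way on the mean; its class, 67 steps computed alike, has a median of 38%, with eight of ten from 29% to 45%: this step lies inside that span. Cut in two at their median reaction energy, -36.4 kcal/mol, these steps part so: the more downhill half has its saddle points at a median of 34%, the other half at 43%: in this class the bonds have come less far at the saddle points of the more downhill steps; this step is of the less downhill half. Taken class by class, 87 classes computed alike: the classes' saddle points lie at a median of 27% in the third with the most downhill median reaction energies (-107.9 kcal/mol to -31.5 kcal/mol), 39% in the middle third, 51% in the third at the uphill end (-9.5 kcal/mol to +39.7 kcal/mol); this step's class, at -36.4 kcal/mol, belongs to the first third; for related steps textbooks know this direction, the more downhill the earlier the saddle point, as the Hammond postulate.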